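Consider the step `C[C:2](O)=[C:1](C)C.C[CH2:8][OH:4]>>C[C:2](O)([OH:4])[C:1](C)(C)[CH2:8]C`, in which an enol and ethanol give a single molecule. How high is the barrier, and what kind of transition state does the step have? Give the answer in the following convention. Bond orders (Wiberg, IAO basis) and IAO charges are ours, at B3LYP-D3(BJ)/def2-SVP on the geometries of the RGD1 data set. The saddle point and the energies are that set's own: electronic energies at B3LYP-D3/TZVP in the gas phase, each side as the set optimised it, each molecule on its own. The set assigned the saddle point to this reaction with a trained classifier, and it reports no path followed from it at a DFT level.

Which bonds change? In the reactants, C8 is the methylene carbon of ethanol and is bonded to the hydroxyl oxygen O4. C2 and C1 are the two carbons of the enol double bond; C2 bears a methyl and a hydroxyl group, C1 bears two methyl groups. In the product, the ethyl group sits on C1 and the hydroxyl oxygen O4 sits on C2. So C8-C1 forms, O4-C2 forms and C8-O4 breaks, while C2-C1 drops to a single bond.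

What shape do the reacting atoms take at the saddle point? C1, C2, O4 and C8 form a ring of four atoms. The optimised structure has 2.40 Å for C8-C1 and 2.03 Å for O4-C2 and 2.13 Å for C8-O4 at the transition state.

How far has each bond come there? On the breaking bond: C8-O4 stands at 60% of its change in bond order. On the two new bonds: C8-C1 stands at 39% of its change in bond order, and O4-C2 stands at 34% of its change in bond order. Against each of them the breaking bond can be set: at the transition state, C8-C1 is less advanced than C8-O4, and C8-O4 is further along than O4-C2 at the transition state.

Where does that place the saddle point between the two sides? The shares give the measure: on average the three forming and breaking bonds stand at 44% of their change in bond order at the transition state. By this measure, this is a central transition state.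

How high is the climb? The calculation finds a barrier of 79.3 kcal/mol above the separate reactants.

What does the product side look like in energy? The computed balance is a reaction energy of -25.4 kcal/mol. For the way back there is a 104.7 kcal/mol reverse barrier above the product.

In short: a barrier of 79.3 kcal/mol above the separate reactants at B3LYP-D3/TZVP; a central transition state.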